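`C[N-:2][N+:9]#[C:8]c1ccc(F)cc1.CO[C:5]#[CH:3]>>CO[c:5]1[c:8](-c2ccc(F)cc2)[n:9][n:2](C)[cH:3]1`

`C[N-:2][N+:9]#[C:8]C(F)(F)F.CO[C:5]#[CH:3]>>CO[c:5]1[c:8](C(F)(F)F)[n:9][n:2](C)[cH:3]1`

As drawn, from left to right, either reaction is a 1,3-dipolar cycloaddition of a nitrile imine to an alkyne.

The single change between the two structures is the group on C8. The 4-fluorophenyl member carries a benzene ring there, with a fluorine opposite the point of attachment, and the trifluoromethyl member carries a carbon with three fluorines. Everything else is the same in both reactions. One partner is the nitrile imine, a chain of C8, N9 and N2. As drawn, C8 and N9 are joined by a triple bond, N9 has a formal plus charge, and N2 has a formal minus charge and a methyl group. The other partner is the same molecule in both members, methoxyacetylene: C5 bears the methoxy group and is joined by a triple bond to C3, which bears a hydrogen. Two bonds form, C8-C5 and N2-C3, and none is marked as breaking. C8-N9 and C5-C3 are triple bonds on the left of the drawing and ring bonds on the right. C8 is one of the atoms that gains a bond, so the changed group stands directly on a reacting atom. Each product is a pyrazole, a ring of five atoms running C5, C8, N9, N2, C3, with the methoxy group on C5, the methyl group on N2 and a hydrogen on C3.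

One set of geometries, from the gas phase, serves both media; every barrier below is an electronic energy at B3LYP-D3(BJ)/def2-SVP; two barriers that lie 1.0 kcal/mol or less apart count as too close to call; the two barriers have the same kind of zero: the separated molecules. The 4-fluorophenyl member comes to a barrier of 3.1 kcal/mol in the gas phase, the trifluoromethyl member to one of 4.9 kcal/mol; the 4-fluorophenyl member's is the lower by 1.8 kcal/mol. The barriers in a conductor-like polarizable continuum model of acetonitrile are 5.3 kcal/mol for the 4-fluorophenyl member and 7.0 kcal/mol for the trifluoromethyl member; the gap is 1.7 kcal/mol, and the lower barrier is the 4-fluorophenyl member's. The 4-fluorophenyl member's barrier moves by +2.2 kcal/mol from the gas phase to the conductor-like model of acetonitrile, the trifluoromethyl member's by +2.1 kcal/mol; taken as the trifluoromethyl member's barrier less the 4-fluorophenyl member's, the gap is +1.8 kcal/mol in the gas phase and +1.7 kcal/mol in the conductor-like model of acetonitrile, a move of 0.1 kcal/mol. Across 59 counted pairs of 82 reactions in this class, barriers move by 1.8 kcal/mol in the median, gaps by 0.5 kcal/mol, each taken without its sign; in eight of ten pairs the gap moves by 1.0 kcal/mol at most; among the 28 pairs with a called gap in the gas phase the order is the same in the conductor-like model of acetonitrile for 22, the other way round for none and too close to call for 6; the count takes in this pair too. Turning to a further pair of the class, the gap in the gas phase carries over to the conductor-like model of acetonitrile as it is, within 1.0 kcal/mol in eight cases of ten; a single barrier is another matter: its median move, 1.8 kcal/mol, is at least twice the gap's, 0.5 kcal/mol; these numbers leave aside how near the continuum model comes to the truth. This pair's gap moves by 0.1 kcal/mol, within the allowance of 1.0 kcal/mol; the order of the two holds, with the 4-fluorophenyl member the lower in the gas phase as in the conductor-like model of acetonitrile.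

How often such an estimate holds was counted on some computed cases of the class; for further cases it may hold less often.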